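`C/[C:2]([CH:5]=[CH2:10])=[CH:4]/[CH:11]=[CH:8]\[CH3:6]>>C[C:2](=[CH:5]/[CH3:10])/[CH:4]=[CH:11]\[CH:8]=[CH2:6]`

`F/[C:2]([CH:5]=[CH2:10])=[CH:4]/[CH:11]=[CH:8]\[CH3:6]>>F[C:2](=[CH:5]/[CH3:10])/[CH:4]=[CH:11]\[CH:8]=[CH2:6]`

One class holds both reactions shown: taken from left to right as drawn, either one is a [1,7]-sigmatropic hydrogen shift.

The methyl member and the fluoro member share one chain of seven carbons, in the sequence C10, C5, C2, C4, C11, C8, C6. On each left-hand side this chain is a triene that ends in a methylene group at C10 and a saturated carbon at C6 bearing H6; on each right-hand side it is a triene that ends in a methylene group at C6 and a saturated carbon at C10 bearing the former H6. In both reactions, H6-C10 is the new bond and H6-C6 is lost. C6-C8, C11-C4 and C2-C5 each rises to a double bond, while C8-C11, C4-C2 and C5-C10 each drops to a single bond. The one group that is changed is the substituent on C2: a methyl group in the methyl member, a fluorine atom in the fluoro member. On both sides it stands on C2, itself an atom of C4-C2 and C2-C5, two bonds from C10 and four bonds from C6.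

The reaction energies compared are electronic ones, for the gas phase; reaction energies are ranked with their signs, the more negative being the lower, and not ranked at 1.0 kcal/mol or less apart; either member's reaction energy is a difference between the reactant and the product, each at its lowest located minimum: right-hand side less left-hand side; reactants and products keep the structures optimised at B3LYP-D3(BJ)/def2-SVP, at whichever level their energy is computed.

At B3LYP/def2-SVP, 3.3 kcal/mol is computed as the reaction energy of the methyl member, 0.9 kcal/mol as that of the fluoro member: the fluoro member is lower in reaction energy by 2.4 kcal/mol.

The reaction energies at B3LYP-D3(BJ)/def2-SVP are 3.1 kcal/mol (the methyl member) and 0.9 kcal/mol (the fluoro member); the two differ by 2.2 kcal/mol, with the fluoro member the lower.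

The difference, the fluoro member's reaction energy less the methyl member's, is itself a reaction energy: that of a formal exchange, the fluoro member's reaction run forwards and the methyl member's run backwards.

Between B3LYP/def2-SVP and B3LYP-D3(BJ)/def2-SVP the shifts in reaction energy are -0.2 kcal/mol for the methyl member, 0.0 kcal/mol for the fluoro member; with its sign, the difference is -2.4 kcal/mol before and -2.2 kcal/mol after the change, 0.2 kcal/mol apart.

For 164 pairs from 66 reactions of the class, a reaction energy shifts by 1.1 kcal/mol in the median, a difference by 0.3 kcal/mol (sizes only); eight in ten differences change by 0.7 kcal/mol at most; a lower member can be named at B3LYP/def2-SVP in 92 pairs: at B3LYP-D3(BJ)/def2-SVP the same member is lower in 82, the other in none, and the call is too close in 10; that count includes this pair.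

If the pair is a new one of this class, take the difference as it stands at B3LYP/def2-SVP and use that value at B3LYP-D3(BJ)/def2-SVP: eight pairs out of ten stay within 0.7 kcal/mol; the lower member stays the lower in 82 of 92 pairs that can be ranked; for a single reaction energy the median shift is 1.1 kcal/mol, two times the difference's 0.3 kcal/mol or more; the accuracy of either level is not what these counts test.

Held against that rule, this pair's difference changes by 0.2 kcal/mol, within the rule's 0.7 kcal/mol; the ranking is the same both times: the fluoro member lies lower at B3LYP/def2-SVP and at B3LYP-D3(BJ)/def2-SVP.

How often such an estimate holds was counted on some computed cases of the class; for further cases it may hold less often.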